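What exactly is "the barrier" of this ring closure, and how many numbers can it be?

Begin with the structures as drawn. The central carbon of `[CH2:5]=[CH:7][C+]([CH:8]=[CH2:1])C(=O)C(F)(F)F` carries the formal positive charge and three groups: two vinyl arms and a trifluoroacetyl group. C7 and C8 are the inner carbons of the arms, bonded to the central carbon, and C5 and C1 are their methylene ends. The new bond C5-C1 forms between those ends, and C5-C7 and C8-C1 each drop to a single bond. The product `O=C(C1=[CH:8][CH2:1][CH2:5][CH+:7]1)C(F)(F)F` has a five-membered ring. There the trifluoroacetyl group sits on the ring carbon double-bonded to C8, and the formal positive charge stands on C7.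

The forecaster reasoned that the central carbon of the open cation bears a share of positive charge. It reasoned that the withdrawing trifluoroacetyl group would destabilise the open cation and hurt the ring cation much less. The forecaster expected this to lower both the barrier and the reaction energy relative to the parent system. The forecaster assumed that the barrier would include a conformational cost on top of the closure itself.

To put numbers on it, what follows is electronic energy at ωB97M-V/def2-TZVP on geometries from B3LYP-D3(BJ)/def2-SVP in the gas phase wherever nothing else is named, with each barrier counted from the reactant at its lowest located minimum. For the closure, the calculation finds a barrier in electronic energy above the reactant at its lowest located minimum at ωB97M-V/def2-TZVP//B3LYP-D3(BJ)/def2-SVP in the gas phase that comes to 4.3 kcal/mol. The blind forecast of 9.0 kcal/mol for the barrier in electronic energy above the reactant at its lowest located minimum at ωB97M-V/def2-TZVP//B3LYP-D3(BJ)/def2-SVP in the gas phase lies 4.7 kcal/mol over the calculated value. As for the whole step, the two sides stand apart by a reaction energy of -28.0 kcal/mol in electronic energy between the separate, relaxed molecules of the two sides at ωB97M-V/def2-TZVP//B3LYP-D3(BJ)/def2-SVP in the gas phase. The blind forecast of -22.0 kcal/mol for the reaction energy in electronic energy between the separate, relaxed molecules of the two sides at ωB97M-V/def2-TZVP//B3LYP-D3(BJ)/def2-SVP in the gas phase lies 6.0 kcal/mol over the calculated value.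

Now keep the same saddle point and change the kind of energy. Next comes a barrier in electronic energy with zero-point energy above the reactant at its lowest located minimum at ωB97M-V/def2-TZVP//B3LYP-D3(BJ)/def2-SVP in the gas phase that comes to 4.0 kcal/mol. Then there is a barrier in enthalpy above the reactant at its lowest located minimum at ωB97M-V/def2-TZVP//B3LYP-D3(BJ)/def2-SVP in the gas phase that comes to 3.2 kcal/mol. The free energy of activation is the gap in free energy between the saddle point and the reactant, the quantity a rate expression takes. The harmonic treatment gives a barrier in free energy (harmonic, 1 atm) above the reactant at its lowest located minimum at ωB97M-V/def2-TZVP//B3LYP-D3(BJ)/def2-SVP in the gas phase that comes to 5.2 kcal/mol. The standard state comes next, with a barrier in free energy (harmonic, 1 M) above the reactant at its lowest located minimum at ωB97M-V/def2-TZVP//B3LYP-D3(BJ)/def2-SVP in the gas phase that comes to 5.2 kcal/mol. Treating the low modes after Grimme brings a barrier in free energy (low modes after Grimme, 1 atm) above the reactant at its lowest located minimum at ωB97M-V/def2-TZVP//B3LYP-D3(BJ)/def2-SVP in the gas phase that comes to 5.0 kcal/mol. The same treatment at the molar standard state brings a barrier in free energy (low modes after Grimme, 1 M) above the reactant at its lowest located minimum at ωB97M-V/def2-TZVP//B3LYP-D3(BJ)/def2-SVP in the gas phase that comes to 5.0 kcal/mol.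

Now keep the geometries and change the method: the barrier in electronic energy above the reactant at its lowest located minimum in the gas phase, always with the saddle point and the minima on both sides as optimised at B3LYP-D3(BJ)/def2-SVP, comes to 6.4 kcal/mol at B3LYP-D3(BJ)/def2-SVP, 4.2 kcal/mol at PBE0-D3(BJ)/def2-SVP, 5.7 kcal/mol at ωB97X-D/def2-SVP, 5.7 kcal/mol at ωB97X-D/def2-TZVP and 4.3 kcal/mol at ωB97M-V/def2-TZVP. Taken one at a time, going from B3LYP-D3(BJ)/def2-SVP to PBE0-D3(BJ)/def2-SVP//B3LYP-D3(BJ)/def2-SVP, in electronic energy in the gas phase, lowers the barrier, counted from the reactant at its lowest located minimum, by 2.2 kcal/mol. Going from B3LYP-D3(BJ)/def2-SVP to ωB97X-D/def2-SVP//B3LYP-D3(BJ)/def2-SVP, in electronic energy in the gas phase, moves the barrier, counted from the reactant at its lowest located minimum, by 0.7 kcal/mol, which counts as about the same. Going from B3LYP-D3(BJ)/def2-SVP to ωB97X-D/def2-TZVP//B3LYP-D3(BJ)/def2-SVP, in electronic energy in the gas phase, moves the barrier, counted from the reactant at its lowest located minimum, by 0.7 kcal/mol, which counts as about the same.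

Last comes the medium. Going from the gas phase to a conductor-like polarizable continuum model of acetonitrile at B3LYP-D3(BJ)/def2-SVP, in electronic energy, lowers the barrier, counted from the reactant at its lowest located minimum, by 3.6 kcal/mol. The second model of that solvent is next: going from the gas phase to the SMD (solvation model based on density) continuum model of acetonitrile at B3LYP-D3(BJ)/def2-SVP, in electronic energy, lowers the barrier, counted from the reactant at its lowest located minimum, by 4.4 kcal/mol. Then the other solvent: going from the gas phase to a conductor-like polarizable continuum model of toluene at B3LYP-D3(BJ)/def2-SVP, in electronic energy, lowers the barrier, counted from the reactant at its lowest located minimum, by 1.9 kcal/mol. With its second model, going from the gas phase to the SMD (solvation model based on density) continuum model of toluene at B3LYP-D3(BJ)/def2-SVP, in electronic energy, lowers the barrier, counted from the reactant at its lowest located minimum, by 2.4 kcal/mol.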